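`C[C:4]1(C)[S:1][CH:5]=[CH:6][CH:9]=[C:3]1C1CC1`

Let us start with what sits around the bond in question. We have a six-membered ring that holds one sulfur, S1. Its neighbour C4 is a saturated carbon that carries two methyl groups. Next along the ring is C3, which carries a cyclopropyl group, and on the other side of S1 stands the ring carbon C5, which carries one hydrogen. We write the step on the board as `C[C:4]1(C)[S:1][CH:5]=[CH:6][CH:9]=[C:3]1C1CC1>>C[C:4](C)=[C:3](C1CC1)/[CH:9]=[CH:6]\[CH:5]=[S:1]`. The step drawn here, read from left to right, is a six-electron ring opening of a 2H-thiopyran, in which the bond from sulfur to the saturated ring carbon breaks, to an open-chain thiocarbonyl compound with a cis middle double bond. Reading the drawing, we see S1-C4 break. C4-C3 rises to a double bond, and S1-C5 rises to a double bond. C9-C6 rises to a double bond as well, while C3-C9 and C6-C5 each drop to a single bond.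

From these structures one would expect the two methyl groups on C4 to weaken the breaking bond and to lower the barrier. The cyclopropyl group should donate a little into the transition state, and it should cost some energy in the product. The forecaster judged the new carbon-sulfur double bond to be weak beside the bonds that it would replace. The forecaster expected the opening to be clearly uphill, since the ring should have hardly any tension to release. It expected the poor thiocarbonyl product to push the barrier up as well.

For what comes now, energies are given in electronic energy at ωB97M-V/def2-TZVP//B3LYP-D3(BJ)/def2-SVP in the gas phase and a barrier is counted from the reactant at its lowest located minimum, unless something else is named. The calculation gives a 32.1 kcal/mol barrier at ωB97M-V/def2-TZVP//B3LYP-D3(BJ)/def2-SVP in the gas phase, in electronic energy, above the reactant at its lowest located minimum. The blind forecast of 31.0 kcal/mol for the barrier in electronic energy above the reactant at its lowest located minimum at ωB97M-V/def2-TZVP//B3LYP-D3(BJ)/def2-SVP in the gas phase lies 1.1 kcal/mol under the calculated value and counts as a hit. That is the bare electronic energy, and we now go through the other kinds of energy for the same saddle point. With zero-point energy included, we write a 30.8 kcal/mol barrier at ωB97M-V/def2-TZVP//B3LYP-D3(BJ)/def2-SVP in the gas phase, in electronic energy with zero-point energy, above the reactant at its lowest located minimum. The enthalpy of activation is the enthalpy of the saddle point minus the enthalpy of the reactant, with zero-point and thermal energy counted in. For this quantity we put up a 30.9 kcal/mol barrier at ωB97M-V/def2-TZVP//B3LYP-D3(BJ)/def2-SVP in the gas phase, in enthalpy, above the reactant at its lowest located minimum. Free energy comes next, and we note a 30.4 kcal/mol barrier at ωB97M-V/def2-TZVP//B3LYP-D3(BJ)/def2-SVP in the gas phase, in free energy (harmonic, 1 atm), above the reactant at its lowest located minimum. The low modes get their own treatment, which gives us a 30.4 kcal/mol barrier at ωB97M-V/def2-TZVP//B3LYP-D3(BJ)/def2-SVP in the gas phase, in free energy (low modes after Grimme, 1 atm), above the reactant at its lowest located minimum. For the standard state we write a 30.4 kcal/mol barrier at ωB97M-V/def2-TZVP//B3LYP-D3(BJ)/def2-SVP in the gas phase, in free energy (harmonic, 1 M), above the reactant at its lowest located minimum, and beside it a 30.4 kcal/mol barrier at ωB97M-V/def2-TZVP//B3LYP-D3(BJ)/def2-SVP in the gas phase, in free energy (low modes after Grimme, 1 M), above the reactant at its lowest located minimum.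

Where do we count from? We can take another zero, and there we read a 32.1 kcal/mol barrier at ωB97M-V/def2-TZVP//B3LYP-D3(BJ)/def2-SVP in the gas phase, in electronic energy, above the minimum at the reactant end of the path.

Where does the step lead? The step has a reaction energy of 21.0 kcal/mol at ωB97M-V/def2-TZVP//B3LYP-D3(BJ)/def2-SVP in the gas phase, in electronic energy, between the reactant and the product, each at its lowest located minimum. Turning to this quantity, the blind forecast of 12.0 kcal/mol for the reaction energy in electronic energy between the reactant and the product, each at its lowest located minimum at ωB97M-V/def2-TZVP//B3LYP-D3(BJ)/def2-SVP in the gas phase lies 9.0 kcal/mol under the calculated value. We then note a reaction energy of 25.6 kcal/mol at ωB97M-V/def2-TZVP//B3LYP-D3(BJ)/def2-SVP in the gas phase, in electronic energy, between the minima at the two ends of the path. We also write a reaction energy of 19.8 kcal/mol at B3LYP-D3(BJ)/def2-SVP in the gas phase, in electronic energy, between the minima at the two ends of the path.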